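`N#CC[N:4]=[N+:9]=[N-:7].C[C:8](C1CC1)=[CH2:2]`

Five atoms make up the ring in which the bonds change: N4, N9 and N7 from the azide, C2 and C8 from the alkene. The azide is cyanomethyl azide, `N#CC[N:4]=[N+:9]=[N-:7]`. Its chain runs N4, N9, N7. N4 is the substituted end, and a methylene links it to the cyano group. N7 is the bare terminal nitrogen. As drawn, N9 has the formal plus charge and N7 the formal minus charge.

The alkene is `C[C:8](C1CC1)=[CH2:2]`. C2 is its unsubstituted methylene end. C8 is the other alkene carbon, and it carries a methyl group and a cyclopropyl group.

Note to self on the pairing: substituted end meets substituted end, bare end meets bare end. N4-C8 forms and N7-C2 forms, two new bonds in the same step, and these close the ring. N4-N9 drops to a single bond, and C8-C2 drops to a single bond. Between N9 and N7 the drawing shows a double bond on both sides of the arrow.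

The product is `C[C@:8]1(C2CC2)[N:4](CC#N)[N:9]=[N:7][CH2:2]1`, a triazoline: a five-membered ring with three nitrogens in a row. Going round, the ring runs N4, N9, N7, C2, C8 and back to N4. N4 keeps the cyanomethyl group, now as a substituent on a ring nitrogen. C2 is a ring methylene between N7 and C8. C8 keeps the methyl and cyclopropyl groups and is also bonded to N4 and C2. That makes four different groups on C8, a stereocentre, drawn as one enantiomer. The product drawing has no formal charges. The cyano group and the cyclopropyl ring come through unchanged, both outside the new ring.

As drawn, this reaction is a 1,3-dipolar cycloaddition of an azide to an alkene; a card of that class is counted over 47 such reactions that we have computed ourselves, each with a path that joins its two ends; all of them are computed here along the path that bonds the substituted carbon of the alkene to the substituted nitrogen of the azide, and pair an azide with a 1,1-disubstituted alkene. A barrier counts from the separated molecules; all energies are electronic, at ωB97M-V/def2-TZVP//B3LYP-D3(BJ)/def2-SVP in the gas phase. The card's median barrier is 18.1 kcal/mol, and eight of ten of its barriers lie between 16.1 kcal/mol and 21.1 kcal/mol. Tried on its own members, each left out in turn, the median of the others misses the calculated barrier by 2.1 kcal/mol on the mean; 57% of these estimates lie within two kcal/mol. For this reaction the estimate, the median of the other members, is 18.3 kcal/mol. The calculation gives a barrier of 17.3 kcal/mol. This barrier lies inside the span in which eight of ten of the card's barriers lie. The estimate missed by 1.0 kcal/mol, too high; that is smaller than the card's mean error of 2.1 kcal/mol. At the saddle point, N4-C8 measures 2.15 Å to 2.27 Å in eight of ten of the card's reactions, 2.20 Å by the card's estimate and 2.27 Å in the calculation; N7-C2 measures 1.99 Å to 2.12 Å in eight of ten of the card's reactions, 2.06 Å by the card's estimate and 2.10 Å in the calculation. Judged by how far the bond changes have come, the transition state is early.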